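The first thought on seeing `COC(OC)[CH2:1][OH:5].FC[CH:6]=[O:7]>>COC(OC)[CH:1]=[O:5].FC[CH2:6][OH:7]` would be of H1 passing from C1 to C6 as a hydride and of H5 passing from O5 to O7 as a proton, in one concerted event. The step drawn here, read from left to right, is an uncatalysed transfer of two hydrogens from an alcohol to a carbonyl group. Partner A is `COC([CH2:1][OH:5])OC`, which bears C1, H5, O5 and H1, and partner B is `[O:7]=[CH:6]CF`, which bears C6 and O7. In partner A, C1 carries O5 and H1 and is joined to a carbon with two methoxy groups. In partner B, C6 is doubly bonded to O7 and is joined to a carbon that bears fluorine. On the way across, H1-C1 and O5-H5 break, H1-C6 and H5-O7 form, C1-O5 rises to a double bond and C6-O7 drops to a single bond.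

The forecaster reasoned that the two methoxy oxygens would pull density from C1 and make it a somewhat poorer hydride source. The fluorine should make C6 a better hydride acceptor, and it should also destabilise the aldehyde relative to the alcohol. The forecaster inferred that these effects would leave the step close to thermoneutral, and that this balance would give a central transition state. The forecaster pictured H1 shared between the two carbons, with H1-C6 a little longer than H1-C1. The forecaster argued that a strong carbon-hydrogen bond and the absence of any metal or acid to polarise the carbonyl would make this transfer hard. It reasoned that the fluoromethyl group would trim the barrier only slightly.

Now the calculation. Unless the sentence names something else, read every energy as electronic energy at ωB97M-V/def2-TZVP on geometries from B3LYP-D3(BJ)/def2-SVP in the gas phase and every barrier as measured from the separated molecules. The two sides of the drawn equation differ by a reaction energy of 0.6 kcal/mol in electronic energy between the separate, relaxed molecules of the two sides at ωB97M-V/def2-TZVP//B3LYP-D3(BJ)/def2-SVP in the gas phase. The climb between them comes out as a barrier that comes to 28.7 kcal/mol in electronic energy above the separated molecules at ωB97M-V/def2-TZVP//B3LYP-D3(BJ)/def2-SVP in the gas phase. The blind forecast of 38.0 kcal/mol for the barrier in electronic energy above the separated molecules at ωB97M-V/def2-TZVP//B3LYP-D3(BJ)/def2-SVP in the gas phase was 9.3 kcal/mol too high.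

The saddle point has a single imaginary frequency of 1461i cm-1, and the path runs in one stage. For the oxygen end of the exchange, O5-H5 makes up 33% of the stretching of the four forming and breaking bonds in the imaginary mode, and H5-O7 makes up 32% of the stretching of the four forming and breaking bonds in the imaginary mode. For the carbon end, H1-C1 makes up 18% of the stretching of the four forming and breaking bonds in the imaginary mode, and H1-C6 makes up 18% of the stretching of the four forming and breaking bonds in the imaginary mode.

Next come the distances around the travelling hydrogens. At C1 the path shows H1-C1 at 1.11 Å at the reactant end of the path and then H1-C1 at 1.33 Å at the transition state. The forecast of 1.33 Å for H1-C1 was exactly right, which counts as a hit. At C6 the path shows H1-C6 at 1.11 Å at the product end of the path and, at the saddle point, H1-C6 at 1.34 Å at the transition state. The forecast of 1.40 Å for H1-C6 was 0.06 Å too long, which counts as a hit. Between the two oxygens the optimised structure has O5-H5 at 1.20 Å and H5-O7 at 1.19 Å.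

The electronic picture comes next. By bond order is meant the Wiberg bond order in the IAO basis, by charge the IAO charge, at B3LYP-D3(BJ)/def2-SVP. The bond order of H1-C1 at the transition state, 0.46, and that of O5-H5, 0.43, are about the same, and the bond order of H1-C6 at the transition state, 0.45, and that of H5-O7, 0.44, are about the same. The two carbon-oxygen bonds appear as C1-O5 with a bond order of 1.31 at the transition state and C6-O7 with a bond order of 1.31.

Charge also crosses between the molecules: partner A has given up 0.22 e of charge at the transition state, and partner B has taken up 0.22 e of charge at the transition state. On partner A, the carbon C1 has a charge of -0.04 e on C1 at the reactant end of the path, then a charge of 0.12 e on C1 at the transition state. Its oxygen O5 has a charge of -0.56 e on O5 at the reactant end of the path, then a charge of -0.48 e on O5 at the transition state. On partner B, the carbon C6 has a charge of 0.27 e on C6 at the reactant end of the path, then a charge of 0.13 e on C6 at the transition state. Its oxygen O7 has a charge of -0.36 e on O7 at the reactant end of the path, then a charge of -0.48 e on O7 at the transition state.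

How far has each bond come at the saddle point? For the two bonds at H1, H1-C1 has made 51% of its change in bond order, and H1-C6 has made 49% of its change in bond order. For the two bonds at H5, O5-H5 has made 51% of its change in bond order, and H5-O7 has made 51% of its change in bond order. On average the four forming and breaking bonds stand at 50% of their change in bond order, with a synchronicity of 0.99 at the transition state. The blind forecast that the transition state would be central holds: this is a central transition state.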